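The question: for the step `C1C[C@@H]([C@H](c2[c:4]c(ccc2O)OC[CH:9]=[CH2:5])C=C1C)C(OC)(C)C>>O1C[C@@H:9]([c:4]2c1ccc(O)c2[C@H]1[C@H](CCC(=C1)C)C(C)(C)OC)[CH2:5]`, what changes at the reacting atoms, what does the transition state look like, how high does the barrier lie, and where does the step finish?

C4 is the aromatic carbon drawn with no hydrogen, and it carries the unpaired electron. One ring neighbour of C4 bears the allyloxy oxygen; the other bears the cyclohexene ring, and the hydroxy group stands on the next ring carbon beyond that. C9 is the inner alkene carbon of the allyl group, bonded to C5, the terminal methylene, and to the methylene attached to the oxygen. In kind, the step is an attack of an aryl radical on an allyl group that closes a five-membered ring. C9-C4 forms, and C5-C9 turns into a single bond. In the product, C5 is a methylene carrying the unpaired electron, and it hangs on C9, which now belongs to the new ring.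

How long is the forming bond at the transition state, and how far has the alkene bond stretched there? The optimised structures have a C9-C4 length of 2.22 Å at the transition state and C9-C4 measuring 1.54 Å at the end of the path. For the alkene bond, the computation finds a C5-C9 length of 1.32 Å at the reactant end, C5-C9 measuring 1.35 Å in the transition structure and C5-C9 measuring 1.48 Å at the product end of the path.

OrbMol v2 (a neural network potential) provided the coordinates and energies. For the energies, gas-phase electronic energy is meant, counted from the starting minimum. How high is the climb? The ring closure has a 5.8 kcal/mol barrier. And where does the step finish? The closure comes out with a reaction energy that comes to -22.6 kcal/mol between the minima at either end. The path was traced from a single initial conformer. The potential imitates ωB97M-V/def2-TZVPD.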